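`C[N@@+:6](c1cc(F)cc(F)c1)([CH2:2][C:3]#[CH:5])[O-:8]`

On N6 of the starting material sit four groups: a methyl group, a phenyl ring with two fluorine atoms meta to N6, the oxygen O8, and the propargyl methylene C2. The step as drawn is `C[N@@+:6](c1cc(F)cc(F)c1)([CH2:2][C:3]#[CH:5])[O-:8]>>C[N:6](c1cc(F)cc(F)c1)[O:8][CH:5]=[C:3]=[CH2:2]`. As drawn, from left to right, this step is a [2,3] shift of propargylamine N-oxides to O-allenyl hydroxylamines.

The reactant is an amine oxide: N6 carries a formal positive charge and O8 a formal negative charge. C2 is a methylene group between N6 and the alkyne carbon C3, and C3 is triple-bonded to C5, the alkyne end, which bears one hydrogen. The product is a neutral hydroxylamine with an allene on oxygen. On the product side, C5-O8 is a new bond, joining the oxygen to the former alkyne end. C2-N6 is gone. C3-C2, a single bond in the reactant, rises to a double bond. C5-C3 is drawn triple in the reactant and double in the product. C3 is now the middle carbon of the allene, with a double bond on either side. C2 is the methylene end of that allene, and C5 at the other end bears O8. N6 now has three groups: the methyl group, the difluorophenyl ring and O8, and neither N6 nor O8 has a formal charge.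

The geometries come from B3LYP-D3(BJ)/def2-SVP and stay the same at both levels; the comparison is of electronic energies in the gas phase; reaction energies are differences between the reactant and the product, each at its lowest located minimum. For this step the calculation gives a reaction energy of -27.3 kcal/mol at B3LYP-D3(BJ)/def2-SVP and of -22.5 kcal/mol at B3LYP-D3(BJ)/def2-TZVP, a shift of +4.8 kcal/mol. Within the class, over 36 counted steps, the same change of level shifts the reaction energy by +4.8 kcal/mol in the median, by +4.1 kcal/mol to +6.2 kcal/mol in eight of ten; this step is among those counted and lies inside that span. For a further step in this class, the estimate of the reaction energy at B3LYP-D3(BJ)/def2-TZVP is the value at B3LYP-D3(BJ)/def2-SVP plus 4.8 kcal/mol; 1.4 kcal/mol is the margin (how far that span reaches from its median); the margin tells how well the one level can stand in for the other in this class, not how accurate either is. Worked on this step, -27.3 kcal/mol plus 4.8 kcal/mol makes -22.5 kcal/mol: the value at B3LYP-D3(BJ)/def2-TZVP, to the tenth; taken over unchanged, the value at B3LYP-D3(BJ)/def2-SVP would lie 4.8 kcal/mol from the one at B3LYP-D3(BJ)/def2-TZVP.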